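In `F[C:9]([CH:4]=[CH2:2])=[CH2:5].N#C[C:8]#[C:1]C#N>>N#C[C:8]1=[C:1](C#N)[CH2:5][C:9](F)=[CH:4][CH2:2]1` the bonds to make are C2-C8 and C5-C1, and the bonds that change order are C4-C9, C2-C4, C9-C5 and C8-C1. The step drawn here, read from left to right, is a Diels-Alder reaction with an alkyne as the dienophile.

Start with the diene, `[CH2:2]=[CH:4][C:9](=[CH2:5])F`. It is a chain of four carbons, running C5, C9, C4, C2, drawn with two carbon-carbon double bonds, C9-C5 and C2-C4, joined through the single bond C4-C9. C5 and C2 are the chain ends, and each is a methylene end carrying two hydrogens. C4 carries one hydrogen. C9 carries the one substituent of the chain, a fluorine atom, so the two inner carbons differ: C9 has fluorine where C4 has hydrogen.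

The alkyne, `N#C[C:8]#[C:1]C#N`, has C8 and C1 joined by a triple bond, and each of these two carbons carries one cyano group. The two alkyne carbons bear the same group, so the molecule is symmetric as drawn.

The chain ends take up the new bonds: C2 bonds to C8, and C5 bonds to C1. C2-C4 drops to a single bond, C9-C5 drops to a single bond, and C4-C9 rises to a double bond. C8-C1 goes from a triple bond to a double bond.

The product, `N#C[C:8]1=[C:1](C#N)[CH2:5][C:9](F)=[CH:4][CH2:2]1`, has one new ring of six carbons, closed by the two new bonds. C8 and C1 keep their cyano groups on one ring double bond, C2 and C5 are now ring methylene carbons, and C9 bears the fluorine on the other ring double bond.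

On geometries from B3LYP-D3(BJ)/def2-SVP throughout: electronic energies in the gas phase, with barriers from the separated molecules. 17.3 kcal/mol at M06-2X/def2-TZVP, 17.4 kcal/mol at ωB97M-V/def2-TZVP: this step's barrier moves by +0.1 kcal/mol between the two. The class's own record, 78 steps computed alike: a median move of +0.1 kcal/mol, eight of ten from -0.5 kcal/mol to +0.7 kcal/mol: this step lies inside that span. The class's median move, +0.1 kcal/mol, is small: what counts on a next step of this class computed alike is the allowance: the barrier at M06-2X/def2-TZVP with the median added came within 0.6 kcal/mol of the barrier at ωB97M-V/def2-TZVP in eight of ten or more of these steps. Tried on this step: 17.4 kcal/mol expected, 17.4 kcal/mol found at ωB97M-V/def2-TZVP: off by 0.0 kcal/mol, inside the allowance.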